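`c1(N)ncnc2[n:3](nc(-c3ccc(cc3)F)c21)[C@H:6]1[CH2:2][N:4]([CH2:7][CH2:5][CH2:1]1)C(CC)=O`

On N4 sits a propanoyl group, joined through its carbonyl carbon, and that makes N4 an amide nitrogen. On C6 sits N3, a pyrazole nitrogen of a pyrazolopyrimidine that carries an amino group on its pyrimidine ring and a fluorophenyl group on its pyrazole ring. We put the whole molecule on the board: `c1(N)ncnc2[n:3](nc(-c3ccc(cc3)F)c21)[C@H:6]1[CH2:2][N:4]([CH2:7][CH2:5][CH2:1]1)C(CC)=O`

The moving part is the ring itself, the path C7-C5-C1-C6-C2-N4, with N4 bonded back to C7. What happens here is a piperidine ring moving out of its chair. Every bond stays in place along the way, and the start and the end share a drawing. The source of both geometries and energies is OrbMol v2 (a neural network potential). We look at the ring atoms in turn: C2 stands between the amide nitrogen and the carbon bearing the heterocycle, while C1 and C5 are plain methylene groups and C7 is a methylene group on N4.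

The drawing gives us the connections and the configuration at C6, and it leaves the folding open. Where does N3 stand at the start, up off the ring or out along it? Does the chair we start from have to be the better of the ring's chairs? What shape does the ring reach at the end? Does N4 keep its geometry as the ring folds, or does it pucker? How deep does the ring pucker at each point? How much energy does the fold cost, and how much does it give back?

We take these in order. N3 on C6 is axial in the starting chair. A chair with an axial group need not be the lower of the ring's two chairs. Now we follow the ring from the start. The ring begins as a chair and finishes as a boat-like form. At N4 we track the bonds to C2, to C7 and to the carbonyl carbon. In the chair the angle sum at N4 is about 355°, at the top of the barrier 357°, in the boat-like form about 355°. The potential imitates ωB97M-V in def2-TZVPD. Around the ring we read the pucker as a single number at each point. The ring's puckering amplitude is 0.54 Å in the chair, 0.56 Å at the top of the barrier and 0.74 Å in the boat-like form.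

We turn to the energy profile. Gas-phase electronic energy is meant, measured from the starting minimum, save where noted. The path climbs to a saddle point 7.9 kcal/mol above the start in electronic energy, and we write beside it 8.2 kcal/mol as the free energy of activation at 298 K (Grimme's treatment of low modes). The barrier rests on a single initial conformer. The step ends 3.0 kcal/mol above its start in electronic energy. In free energy at 298 K the end lies at 3.0 kcal/mol against the start. We also write a return barrier of 4.9 kcal/mol in electronic energy on the board. Other ways out of this chair, and the other chair, were not computed.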